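Start with what you can read off the drawing, before anything moves: `O=[N+]([O-])/[CH:7]=[CH:8]/[CH:3]=[CH2:6].Fc1cc(F)cc(C[CH:9]=[O:2])c1>>O=[N+]([O-])[C@H:7]1[CH:8]=[CH:3][CH2:6][C@@H:9](Cc2cc(F)cc(F)c2)[O:2]1`. What sits on the reacting atoms? The nitro group stands on C7, at one end of the four-carbon chain C7, C8, C3, C6, and the other end, C6, is a bare methylene end. In the second molecule, C9 is the aldehyde carbon, doubly bonded to O2, and a methylene link joins it to a difluorophenyl ring. Which bonds must change? C6-C9 forms and C7-O2 forms. C3-C8 rises to a double bond, while C6-C3, C8-C7 and C9-O2 each drop to a single bond. The product holds a ring of six atoms, with the nitro group on the ring carbon next to O2.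

As drawn, from left to right, this step is a hetero-Diels-Alder reaction of a diene with a heterodienophile.

What would you make of this from the structures alone? The forecaster reasoned that the nitro group would drain electron density from the diene. It judged the aldehyde a poor partner for that diene, and it expected the strong carbonyl pi bond to resist. For the energy of the whole step, the forecaster reasoned that two pi bonds would be traded for two sigma bonds. It expected the lost conjugation between the nitro group and the diene to count against that gain. It expected a clearly downhill step, though less so than an all-carbon one.

Now for numbers, and first the convention: unless something else is named, an energy here is an electronic energy at ωB97M-V/def2-TZVP on geometries from B3LYP-D3(BJ)/def2-SVP in the gas phase and a barrier is counted from the separated molecules. At the saddle point the reacting atoms form a ring of six atoms, in the endo arrangement. How high does that point stand? The calculation gives a barrier of 25.4 kcal/mol above the separated molecules, in electronic energy at ωB97M-V/def2-TZVP//B3LYP-D3(BJ)/def2-SVP in the gas phase. The blind forecast of 27.0 kcal/mol for the barrier in electronic energy above the separated molecules at ωB97M-V/def2-TZVP//B3LYP-D3(BJ)/def2-SVP in the gas phase lies 1.6 kcal/mol over the calculated value and counts as a hit.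

Is that the only number you may call the barrier? Keep the same saddle point and change the kind of energy. Zero-point energy comes first, with a barrier of 27.8 kcal/mol above the separated molecules, in electronic energy with zero-point energy at ωB97M-V/def2-TZVP//B3LYP-D3(BJ)/def2-SVP in the gas phase. Enthalpy comes next, and there you read a barrier of 26.7 kcal/mol above the separated molecules, in enthalpy at ωB97M-V/def2-TZVP//B3LYP-D3(BJ)/def2-SVP in the gas phase. The free energy brings a barrier of 42.6 kcal/mol above the separated molecules, in free energy (harmonic, 1 atm) at ωB97M-V/def2-TZVP//B3LYP-D3(BJ)/def2-SVP in the gas phase. Handling the low modes differently, you arrive at a barrier of 43.3 kcal/mol above the separated molecules, in free energy (low modes after Grimme, 1 atm) at ωB97M-V/def2-TZVP//B3LYP-D3(BJ)/def2-SVP in the gas phase.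

What is left to choose? For dissolved molecules, the standard state of a free energy is the reference concentration at which each species is counted, a molar concentration in place of a gas pressure. On that footing you have a barrier of 40.7 kcal/mol above the separated molecules, in free energy (harmonic, 1 M) at ωB97M-V/def2-TZVP//B3LYP-D3(BJ)/def2-SVP in the gas phase. The last entry is a barrier of 41.4 kcal/mol above the separated molecules, in free energy (low modes after Grimme, 1 M) at ωB97M-V/def2-TZVP//B3LYP-D3(BJ)/def2-SVP in the gas phase.

And where does the step lead? The calculation yields a reaction energy of -30.5 kcal/mol between the separate, relaxed molecules of the two sides, in electronic energy at ωB97M-V/def2-TZVP//B3LYP-D3(BJ)/def2-SVP in the gas phase. The blind forecast of -16.0 kcal/mol for the reaction energy in electronic energy between the separate, relaxed molecules of the two sides at ωB97M-V/def2-TZVP//B3LYP-D3(BJ)/def2-SVP in the gas phase lies 14.5 kcal/mol over the calculated value. The path itself has a reaction energy of -22.0 kcal/mol between the minima at the two ends of the path, in electronic energy at ωB97M-V/def2-TZVP//B3LYP-D3(BJ)/def2-SVP in the gas phase. You also find a reaction energy of -18.5 kcal/mol between the minima at the two ends of the path, in electronic energy at B3LYP-D3(BJ)/def2-SVP in the gas phase.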